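Look at the reaction as drawn: `CC(=O)[N-:8][N+:2](C)=[CH2:5].C=CC[CH:9]=[CH2:7]>>C=CC[C@H:9]1[CH2:5][N:2](C)[N:8](C(C)=O)[CH2:7]1`. What sits on the reacting atoms? In the left-hand partner, N8 carries a formal negative charge and an acetyl group, N2 carries a formal positive charge and a methyl group, and C5 is a methylene end joined to N2 by a double bond. The atoms N8, N2 and C5 make up a chain, with a nitrogen at one end and a carbon at the other.

And the other partner? It is a diene whose two double bonds are separated by one methylene group. C7 is the methylene end of one double bond, and C9 is the inner carbon of that same double bond, carrying an allyl chain. The second double bond, at the far end of that chain, bears no label and stands unchanged in the product.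

Now, which end meets which? The product tells you: C5 is bonded to C9, and N8 is bonded to C7. Walk around the product from C9 through C5, N2, N8 and C7 and back to C9: that is a five-membered ring with its two nitrogens side by side.

What becomes of the groups? The acetyl group stays on N8, the methyl group stays on N2, and the allyl chain stays on C9, which is drawn as a stereocentre in the product. The product is drawn with no formal charges. Do any hydrogens move? None does: C5 and C7 remain methylene carbons, and C9 keeps its one hydrogen. Nothing leaves either, and every atom of both partners stands in the product.

The calculation describes all this as one step, with one saddle point of exo shape between the complex of the two partners and the product.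

Energies are electronic, at B3LYP-D3(BJ)/def2-SVP; the barrier is counted from the complex of the two partners; each number in a solvent rests on single points at the gas-phase geometries and is set against the gas phase; 0.5 kcal/mol or less counts as about the same.

For this step the calculation finds a barrier of 8.9 kcal/mol in the gas phase.

With the conductor-like model, acetonitrile raises the barrier by 1.2 kcal/mol; toluene raises it by 0.7 kcal/mol.

With SMD, acetonitrile raises the barrier by 0.8 kcal/mol; toluene raises it by 0.2 kcal/mol: the second counts as about the same as in the gas phase.

Which of the two continuum models is used, the conductor-like one or SMD, moves the barrier by no more than 0.5 kcal/mol for either solvent.

By charge is meant the IAO charge.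

The labelled atoms are N8, N2 and C5 of the chain and C9 and C7 of the reacting double bond of the diene: the new bonds are C5-C9 and N8-C7, C5-N2 drops to a single bond, and C9-C7 drops to a single bond.

The labelled atoms bear 0.19 e less charge, whatever its sign, at the transition state than at the reactant end of the path.

In every 100 steps computed alike whose labelled atoms bear over 0.10 e less charge, signs aside, at the transition state, acetonitrile in the conductor-like model lowers the barrier in 31, raises it in 33 and leaves it about the same in 36: this step belongs to the 33 with the higher barrier; in SMD acetonitrile raises this step's barrier.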